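`CC[C:6](CC)=[C:2]=O.CO[C:7]#[CH:3]`

Let us start with the drawing. C6 carries two ethyl groups and is double-bonded to C2, and C2 is double-bonded in turn to the ketene oxygen. On the other molecule a triple bond joins C7 to C3, with a methoxy group on C7 and a hydrogen on C3. The whole step, as we put it on the board, is `CC[C:6](CC)=[C:2]=O.CO[C:7]#[CH:3]>>CC[C:6]1(CC)[C:2](=O)[CH:3]=[C:7]1OC`. The step drawn here, read from left to right, is a [2+2] cycloaddition of a ketene with an alkyne to a cyclobutenone. C6-C7 and C2-C3 are the two new bonds, so a four-membered ring closes, and C6-C2 drops to a single bond while C7-C3 drops to a double bond.

Now we ask what we mean by the barrier of this step. One saddle point sits on the path, but which kind of energy do we quote for it? And from which starting point do we count?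

We need a convention before any energy goes on the board: unless something else is named, barriers are counted from the separated molecules and given in electronic energy, in the gas phase, at ωB97M-V/def2-TZVP//B3LYP-D3(BJ)/def2-SVP. On that footing the calculation gives a 21.9 kcal/mol barrier at ωB97M-V/def2-TZVP//B3LYP-D3(BJ)/def2-SVP in the gas phase, in electronic energy, above the separated molecules.

Let us take the kinds of energy one at a time, keeping the same zero. With zero-point energy included, we write a 22.8 kcal/mol barrier at ωB97M-V/def2-TZVP//B3LYP-D3(BJ)/def2-SVP in the gas phase, in electronic energy with zero-point energy, above the separated molecules. The enthalpy of activation is the difference in enthalpy between the saddle point and the starting point of the count. For this step we have a 22.0 kcal/mol barrier at ωB97M-V/def2-TZVP//B3LYP-D3(BJ)/def2-SVP in the gas phase, in enthalpy, above the separated molecules. Next on the board comes a 35.1 kcal/mol barrier at ωB97M-V/def2-TZVP//B3LYP-D3(BJ)/def2-SVP in the gas phase, in free energy (harmonic, 1 atm), above the separated molecules. With the low modes treated after Grimme, the entry is a 35.7 kcal/mol barrier at ωB97M-V/def2-TZVP//B3LYP-D3(BJ)/def2-SVP in the gas phase, in free energy (low modes after Grimme, 1 atm), above the separated molecules. Changing the standard state, we write a 33.2 kcal/mol barrier at ωB97M-V/def2-TZVP//B3LYP-D3(BJ)/def2-SVP in the gas phase, in free energy (harmonic, 1 M), above the separated molecules. The same change with the Grimme treatment gives a 33.8 kcal/mol barrier at ωB97M-V/def2-TZVP//B3LYP-D3(BJ)/def2-SVP in the gas phase, in free energy (low modes after Grimme, 1 M), above the separated molecules.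

Now the other question: where does the count begin? Counting from the complex, the calculation arrives at a 25.0 kcal/mol barrier at ωB97M-V/def2-TZVP//B3LYP-D3(BJ)/def2-SVP in the gas phase, in electronic energy, above the complex of the two partners. In enthalpy we write a 23.9 kcal/mol barrier at ωB97M-V/def2-TZVP//B3LYP-D3(BJ)/def2-SVP in the gas phase, in enthalpy, above the complex of the two partners. The free-energy entry from the complex is a 29.3 kcal/mol barrier at ωB97M-V/def2-TZVP//B3LYP-D3(BJ)/def2-SVP in the gas phase, in free energy (harmonic, 1 atm), above the complex of the two partners. Counted from the complex of the two partners the barrier in electronic energy at B3LYP-D3(BJ)/def2-SVP in the gas phase is 4.6 kcal/mol higher than counted from the separated molecules. One caution: in a basis of this size each partner borrows the other's basis functions once the two are close, which lowers the complex and the transition state by a few kcal/mol against the separated molecules (basis-set superposition).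

Where does the step lead? It ends at the ring `CCC1(CC)C(=O)C=C1OC`. We find a -57.7 kcal/mol reaction energy at ωB97M-V/def2-TZVP//B3LYP-D3(BJ)/def2-SVP in the gas phase, in electronic energy, between the minima at the two ends of the path. We also have a -57.6 kcal/mol reaction energy at B3LYP-D3(BJ)/def2-SVP in the gas phase, in electronic energy, between the minima at the two ends of the path.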